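Take the bonds that have to be made and broken, and find them by their labels in this reaction: `FC(F)c1ccc([C:8]#[N+:9][S-:5])cc1.Cl[C:2]#[CH:4]>>FC(F)c1ccc(-[c:8]2[n:9][s:5][c:2](Cl)[cH:4]2)cc1`. As drawn, from left to right, this step is a 1,3-dipolar cycloaddition of a nitrile sulfide to an alkyne. So which bonds are they? C8-C4 forms and S5-C2 forms, and those are the two new bonds. Does any bond break outright? None does: two bonds change their order instead. C8-N9 is drawn as a triple bond on the left and as a ring bond on the right, and C4-C2 is drawn the same way on each side.

Now the molecule on the left. It has a benzene ring with two substituents opposite each other: a difluoromethyl group on one side and, on the other, a chain of three atoms, C8, N9 and S5. C8 is the carbon bound to the benzene ring. N9 carries a formal plus charge and S5 a formal minus charge, and S5 ends the chain with nothing further attached to it. And the partner? It has two carbons joined by a triple bond: C2 bears the chlorine and C4 bears the hydrogen.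

Which end of the chain meets which carbon? As drawn, C8 joins C4, the carbon with the hydrogen, and S5 joins C2, the carbon with the chlorine. N9 gains no new partner and stays the middle atom between C8 and S5.

What do you get? The product holds a new five-membered ring, an isothiazole, and shows no formal charges. In that ring, C8 bears the benzene ring, C2 the chlorine and C4 the hydrogen, while N9 and S5 bear no substituent.

In this class two molecules meet at the saddle point; level, geometries and harmonic frequencies: B3LYP-D3(BJ)/def2-SVP; ideal gases, 298.15 K, 1 atm each; barriers count from the separated molecules. A Gibbs free energy of activation adds to the electronic barrier the changes in zero-point energy, thermal enthalpy and, times minus the temperature, entropy. This reaction's barrier: 8.5 kcal/mol in electronic energy, 19.4 kcal/mol in free energy; the correction is +10.9 kcal/mol. Two molecules become one unit at the saddle point, so free motion turns into vibration: the entropy term alone comes to +11.0 kcal/mol. Over 337 counted reactions of the class: a median of +12.0 kcal/mol, +10.6 kcal/mol to +13.8 kcal/mol for four in five; here it lies inside that range. A margin of 1.8 kcal/mol around the electronic barrier plus 12.0 kcal/mol took in at least four in five of these reactions: keep it for a further reaction. 8.5 kcal/mol plus 12.0 kcal/mol makes 20.5 kcal/mol; computed: 19.4 kcal/mol; the gap, 1.1 kcal/mol, lies inside the margin.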